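Which bonds change in the step `CC(=O)OC[N+:8](=[CH2:4])[B-:3](F)(F)[CH2:1]/[CH:7]=[CH:6]/C>>CC(=O)OC[N:8]([CH2:4][C@H:6](C)[CH:7]=[CH2:1])[B:3](F)F`, and how high is its barrier?

The bond C6-C4 has to be made and the bond C1-B3 has to be broken. As drawn, from left to right, this step is a transfer of the allyl group from boron to the imine carbon within the adduct of an allylborane with an imine, over a ring of six, giving an aminoborane.

The reactant is an overall neutral adduct with two formal charges: N8 is positive, B3 is negative, and the two atoms are directly bonded. Besides B3, N8 bears two carbons: C4, a methylene end joined to N8 by a double bond, and the methylene carbon of an acetoxymethyl group. B3 bears two fluorine atoms and C1, the methylene end of a four-carbon chain. Along that chain, C1 is joined to C7, C7 is doubly bonded to C6 with a trans arrangement as drawn, and C6 carries a hydrogen and the terminal methyl group. In the step, C6-C7 drops to a single bond, C7-C1 rises to a double bond, and N8-C4 drops to a single bond. The atoms C1, B3, N8, C4, C6 and C7 make up the ring of the reacting atoms at the saddle point, a ring of six in the shape of a boat. The product is uncharged at N8 and B3. Its new stereocentre is C6, which bears C4, C7, the methyl group and a hydrogen; C7 and C1 now form a terminal vinyl group, and B3 bears its two fluorine atoms and N8.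

Both barriers start from the reactant at its lowest located minimum; B3LYP-D3(BJ)/def2-SVP is the level of geometries, harmonic frequencies and energies alike; the gas is ideal, 1 atm, 298.15 K; in this class one molecule passes through the saddle point. Zero-point energy, thermal enthalpy and entropy all change on the way up; the first two changes, and minus the temperature times the third, make the electronic barrier a free energy of activation. This step's barrier goes from 10.4 kcal/mol in electronic energy to 12.7 kcal/mol in free energy: by +2.3 kcal/mol. A median correction of +1.6 kcal/mol comes from 192 counted steps of the class; the range +1.0 kcal/mol to +2.4 kcal/mol covers four of five; the step told here lies inside that range. Add 1.6 kcal/mol to a further step's electronic barrier to estimate its barrier in free energy; of the class's counted steps at least four in five lay within the margin, 0.8 kcal/mol. Here: 10.4 kcal/mol plus 1.6 kcal/mol makes 12.0 kcal/mol, against 12.7 kcal/mol computed: 0.7 kcal/mol apart, inside the margin.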